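The forecaster had the drawn structures, the list of bonds that change, the level, the medium and the question asked. It saw no energy, no length and no bond order from the calculation. The drawing was all it had to work from.

The reaction as drawn is `CO[C:9](/[CH:4]=[CH:8]/CCC[CH:7]=[CH2:3])=[CH2:5]>>CO[C:9]1=[CH:4][C@H:8]2CCC[C@@H:7]2[CH2:3][CH2:5]1`. The step drawn here, read from left to right, is an intramolecular Diels-Alder reaction.

Read the starting chain from its methoxy end. C9 carries the methoxy group and is double-bonded to the methylene carbon C5. C9 is also joined to C4, and C4 is double-bonded to C8, so C5, C9, C4 and C8 make up the diene. From C8 a chain of three methylene groups runs to C7, and C7 is double-bonded to the terminal carbon C3. That is the alkene at the far end of the same molecule. Two bonds form, C8-C7 and C5-C3. C4-C9 rises to a double bond, while C8-C4, C9-C5 and C7-C3 each drop to a single bond. The product is a six-membered ring fused to a five-membered ring. The two ring-fusion carbons are C8 and C7, and the path studied here is the one with a trans ring fusion.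

From these structures the forecaster reasoned that the methoxy group on C9 should push electron density into the diene. It reasoned that C5 would become the most nucleophilic end of the diene. The forecaster judged that the alkene would stay plain and unpolarized, and that electronic help would be weak. It concluded that the tether would have to do most of the work of holding the two partners close. The forecaster expected a cost because the trans arrangement would force the tether to stretch somewhat. It expected a further cost for locking the chain into one conformation. The forecaster concluded that these costs would push its estimate of the barrier up.

For the new bonds the forecaster pictured C8-C7 as the more advanced of the two. It reasoned that the short chain should pull C8 and C7 toward each other. It expected C5-C3 to trail, joining the electron-rich end of the diene to an unsubstituted methylene. The forecaster concluded that both distances would stay clear of the product lengths, and that the transition state would be central.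

Now the calculation, beginning with the height of the climb. The level is ωB97M-V/def2-TZVP//B3LYP-D3(BJ)/def2-SVP in the gas phase, the energies are given in free energy (harmonic, 1 M) and a barrier is counted from the reactant at its lowest located minimum, unless something else is named. Before the barrier itself comes a check that a synthetic chemist asks about at once, the choice of solvent. At B3LYP-D3(BJ)/def2-SVP, in electronic energy, the SMD (solvation model based on density) continuum model of toluene in place of the gas phase moves the barrier, counted from the reactant at its lowest located minimum, by 0.2 kcal/mol: the two values count as about the same. A second medium goes through the same check, and at B3LYP-D3(BJ)/def2-SVP, in electronic energy, the SMD (solvation model based on density) continuum model of acetonitrile in place of the gas phase moves the barrier, counted from the reactant at its lowest located minimum, by 0.1 kcal/mol: the two values count as about the same.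

Next the barrier itself. On the geometries optimised at B3LYP-D3(BJ)/def2-SVP, the saddle point's and those of the minima on both sides, the barrier in free energy (harmonic, 1 M) above the reactant at its lowest located minimum in the gas phase comes to 31.3 kcal/mol at B3LYP-D3(BJ)/def2-SVP, 30.8 kcal/mol at B3LYP-D3(BJ)/6-31G(d), 33.3 kcal/mol at M06-2X/6-31G(d), 28.7 kcal/mol at PBE0-D3(BJ)/def2-SVP and 36.2 kcal/mol at ωB97M-V/def2-TZVP. The blind forecast of 27.0 kcal/mol for the barrier in free energy (harmonic, 1 M) above the reactant at its lowest located minimum at ωB97M-V/def2-TZVP//B3LYP-D3(BJ)/def2-SVP in the gas phase proved 9.2 kcal/mol too low. For the whole step the calculation arrives at a reaction energy that comes to -27.9 kcal/mol in free energy (harmonic, 1 M) between the reactant and the product, each at its lowest located minimum at ωB97M-V/def2-TZVP//B3LYP-D3(BJ)/def2-SVP in the gas phase.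

Geometry is next, starting with the bond between the two ends of the tether. The optimised structure has C8-C7 measuring 2.19 Å at the transition state. The forecast of 2.16 Å for C8-C7 proved 0.03 Å too short, which counts as a hit. Next comes C8-C7 measuring 1.53 Å at the product end of the path.

The saddle point also holds C5-C3 measuring 2.23 Å at the transition state. The forecast of 2.32 Å for C5-C3 proved 0.09 Å too long, which counts as a hit. The path ends with C5-C3 measuring 1.54 Å at the product end of the path.

For what comes next, by bond order is meant the Wiberg bond order in the IAO basis, by charge the IAO charge, at B3LYP-D3(BJ)/def2-SVP. The bond order of C8-C7 at the transition state, 0.36, and that of C5-C3, 0.40, are about the same. Among the bonds already drawn, the diene carries a bond order of 1.33 for C4-C9 at the transition state, a bond order of 1.48 for C8-C4 and a bond order of 1.42 for C9-C5. The alkene carries a bond order of 1.49 for C7-C3.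

Then the shape of the path. The path has a single stage, and along the path C5-C3 and C8-C7 change together. C5-C3 and C8-C7 are about equally far along at the transition state. Counting progress bond by bond, C8-C7 has made 37% of its change in bond order at the transition state, and C5-C3 has made 40% of its change in bond order. The two forming bonds have made 38% of their change in bond order on average. The blind forecast that the transition state would be central does not hold: this is an early transition state.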